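Student: Starting from `COC(=O)[C:8](/[CH:3]=[CH:6]/c1ccccn1)=[N+:1]=[N-:2]>>COC(=O)[C:8]1=[CH:3][C@@H:6](c2ccccn2)[N:2]=[N:1]1`, which bonds have to be made and which broken, between which labelled atoms?

Tutor: C6-N2 is the new bond, and it closes the ring; C6-C3 drops to a single bond, and C3-C8 rises to a double bond. As drawn, from left to right, this step is a 1,5-electrocyclisation of a vinyldiazo compound to a 3H-pyrazole.

Take the left side. The reactant is an open chain, and C8 stands at its centre: it carries a methyl ester group, the diazo unit and the alkene that starts at C3. In the diazo unit, C8 is drawn double to N1 and N1 double to N2, with the formal positive charge on N1 and the formal negative charge on N2. C3 and C6 each carry one hydrogen, and the alkene between them is drawn trans, with C8 at one end and a pyridine ring at the other. That pyridine ring is joined to C6 through the carbon next to its ring nitrogen.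

Reactant and product are isomers, and no pair of atoms bonded on the left is unbonded on the right. The product carries no formal charge and has a five-membered ring of three carbons and two adjacent nitrogens. Its ring runs C8, C3, C6, N2, N1 and back to C8, with N1 and N2 joined by a double bond. C8 still bears the methyl ester group, and its link to N1 is drawn as a single carbon-nitrogen bond. C3 keeps its hydrogen. C6 has four different neighbours, namely its hydrogen, the pyridine ring, C3 and N2, and it is a stereocentre, drawn as one enantiomer.

Both levels are run on one set of geometries, from B3LYP-D3(BJ)/def2-SVP; each reaction energy is taken between the reactant and the product, each at its lowest located minimum; the comparison is of electronic energies in the gas phase. For this step the calculation gives a reaction energy of 7.7 kcal/mol at B3LYP-D3(BJ)/def2-SVP and of -2.6 kcal/mol at ωB97M-V/def2-TZVP: the reaction energy shifts by -10.3 kcal/mol; the reaction energy's sign turns between the two levels. In this class, with 97 steps counted, the same change of level shifts the reaction energy by -6.7 kcal/mol in the median, by -7.8 kcal/mol to -5.7 kcal/mol in eight of ten; among those counted, this step lies under that span. On a further step of the class, the reaction energy at ωB97M-V/def2-TZVP is estimated as the one at B3LYP-D3(BJ)/def2-SVP less 6.7 kcal/mol, allowing 1.1 kcal/mol (how far that span reaches from its median); the margin is on the shift between the two levels alone, not on how accurate either level is. For this step the rule yields 7.7 kcal/mol less 6.7 kcal/mol, that is 1.0 kcal/mol; the calculation at ωB97M-V/def2-TZVP has -2.6 kcal/mol, a gap of 3.6 kcal/mol, outside the margin.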